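What exactly sits on the reacting atoms? The reaction as drawn is `Cl[c:2]1o[cH:1][cH:7][cH:5]1.FC(F)[CH:8]=[O:9]>>FC(F)[C@@H:8]1[C@H:1]2O[C@:2](Cl)([CH:5]=[CH:7]2)[O:9]1`. C1 and C2 are the two ring carbons bonded to the ring oxygen. C2 bears the chlorine, and C1 bears a hydrogen. C8 is the aldehyde carbon, doubly bonded to O9, and it bears the difluoromethyl group. Two bonds must form, C1-C8 and C2-O9. C8-O9 drops to a single bond, and C7-C5 rises to a double bond. The step drawn here, read from left to right, is a hetero-Diels-Alder reaction of a diene with a heterodienophile.

What could one say from this alone? The forecaster reasoned that the difluoromethyl group should make C8 a strong acceptor and should ease the barrier. The forecaster thought that the chlorine should make C2 less nucleophilic. It expected the lost stabilization of the furan ring to count against the step. The forecaster argued that a strong carbonyl double bond would be a poor trade for a single carbon-oxygen bond. The forecaster judged that the barrier should come from the balance of these points. The forecaster concluded that the adduct should lie below the separated partners.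

What has to be settled before any height can be quoted? The convention: energies are given in electronic energy at ωB97M-V/def2-TZVP//B3LYP-D3(BJ)/def2-SVP in the gas phase and a barrier is counted from the separated molecules, unless something else is named. How high is the saddle point, then? The calculation places it at a barrier of 16.7 kcal/mol at ωB97M-V/def2-TZVP//B3LYP-D3(BJ)/def2-SVP in the gas phase, in electronic energy, above the separated molecules. For the height of this saddle point, the blind forecast of 23.0 kcal/mol for the barrier in electronic energy above the separated molecules at ωB97M-V/def2-TZVP//B3LYP-D3(BJ)/def2-SVP in the gas phase proved 6.3 kcal/mol too high.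

Is the bare electronic energy the right kind of energy to quote? Zero-point energy is the vibrational energy that a molecule keeps even in its lowest state. With that term included, the saddle point stands at a barrier of 18.4 kcal/mol at ωB97M-V/def2-TZVP//B3LYP-D3(BJ)/def2-SVP in the gas phase, in electronic energy with zero-point energy, above the separated molecules. Enthalpy gives a barrier of 17.4 kcal/mol at ωB97M-V/def2-TZVP//B3LYP-D3(BJ)/def2-SVP in the gas phase, in enthalpy, above the separated molecules. Free energy answers with a barrier of 32.1 kcal/mol at ωB97M-V/def2-TZVP//B3LYP-D3(BJ)/def2-SVP in the gas phase, in free energy (harmonic, 1 atm), above the separated molecules. And what of the low modes? Their treatment after Grimme yields a barrier of 32.3 kcal/mol at ωB97M-V/def2-TZVP//B3LYP-D3(BJ)/def2-SVP in the gas phase, in free energy (low modes after Grimme, 1 atm), above the separated molecules. The standard state is the next thing to ask about. The harmonic treatment then shows a barrier of 30.2 kcal/mol at ωB97M-V/def2-TZVP//B3LYP-D3(BJ)/def2-SVP in the gas phase, in free energy (harmonic, 1 M), above the separated molecules, and the treatment after Grimme shows a barrier of 30.4 kcal/mol at ωB97M-V/def2-TZVP//B3LYP-D3(BJ)/def2-SVP in the gas phase, in free energy (low modes after Grimme, 1 M), above the separated molecules.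

From where, though, does the count begin? Counted from the complex of the two partners the barrier in electronic energy at B3LYP-D3(BJ)/def2-SVP in the gas phase is 6.1 kcal/mol higher than counted from the separated molecules. Keep basis-set superposition in mind: with a double-zeta basis, partners that sit close use each other's basis functions, so the complex and the saddle point both come out a few kcal/mol too low relative to the separated molecules. The complex is a minimum of its own, at the reactant end of the path. This zero yields a barrier of 20.6 kcal/mol at ωB97M-V/def2-TZVP//B3LYP-D3(BJ)/def2-SVP in the gas phase, in electronic energy, above the complex of the two partners. Beside it stands a barrier of 24.7 kcal/mol at ωB97M-V/def2-TZVP//B3LYP-D3(BJ)/def2-SVP in the gas phase, in free energy (harmonic, 1 M), above the complex of the two partners.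

Where does the step lead? The two sides show a -6.2 kcal/mol reaction energy at ωB97M-V/def2-TZVP//B3LYP-D3(BJ)/def2-SVP in the gas phase, in electronic energy, between the separate, relaxed molecules of the two sides. The path ends with a -2.3 kcal/mol reaction energy at ωB97M-V/def2-TZVP//B3LYP-D3(BJ)/def2-SVP in the gas phase, in electronic energy, between the minima at the two ends of the path. The same path also carries a 4.1 kcal/mol reaction energy at B3LYP-D3(BJ)/def2-SVP in the gas phase, in electronic energy, between the minima at the two ends of the path. The blind forecast of -6.0 kcal/mol for the reaction energy in electronic energy between the separate, relaxed molecules of the two sides at ωB97M-V/def2-TZVP//B3LYP-D3(BJ)/def2-SVP in the gas phase proved 0.2 kcal/mol too high, which counts as a hit.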